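The bonds to make and break can be read straight off the drawing: `CC(C)c1ccc(/[N:3]=[CH:1]/[C:5](C)=[N+:2]=[N-:6])cc1>>CC(C)c1ccc(-[n:3]2[cH:1][c:5](C)[n:2][n:6]2)cc1`. N3-N6 is the one bond that forms, and it ties the imine nitrogen to the end nitrogen of the diazo group. Nothing is marked as breaking. With the product ring drawn in alternating bonds, C1-C5, a single bond on the left, gains double-bond character, and N3-C1 and C5-N2, both double bonds on the left, drop to single bonds. N2-N6 ends up as a bond of the ring.

The step drawn here, read from left to right, is a ring closure of an alpha-diazoimine to a 1,2,3-triazole.

Counting round the product, the ring holds five atoms: N3, C1, C5, N2 and N6. The aryl group with its isopropyl substituent stays on N3, the methyl group stays on C5, and C1 keeps its hydrogen. The changes in bonding all sit in that chain of five atoms.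

Any barrier quoted to a synthetic chemist is a barrier at some level. The saddle point and the minima on both sides were optimised at B3LYP-D3(BJ)/def2-SVP, and every other level here is a single point on those geometries. How high is the barrier to this closure? What does each of the other levels give for it, and how far does each number sit from the one at the geometry's own level? And what comes out for the reaction energy?

The level is B3LYP-D3(BJ)/def2-SVP in the gas phase and the energies are given in electronic energy, unless something else is named; a barrier is counted from the minimum at the reactant end of the path. To start with the geometry's own level, the closure has a barrier in electronic energy above the minimum at the reactant end of the path at B3LYP-D3(BJ)/def2-SVP in the gas phase that comes to 6.6 kcal/mol. Swapping only the basis set, the calculation has a barrier in electronic energy above the minimum at the reactant end of the path at B3LYP-D3(BJ)/6-31G(d)//B3LYP-D3(BJ)/def2-SVP in the gas phase that comes to 6.4 kcal/mol. The two remaining levels change functional and basis set at once. One of them brings a barrier in electronic energy above the minimum at the reactant end of the path at ωB97M-V/def2-TZVP//B3LYP-D3(BJ)/def2-SVP in the gas phase that comes to 8.9 kcal/mol. The other brings a barrier in electronic energy above the minimum at the reactant end of the path at ωB97X-D/6-311+G(d,p)//B3LYP-D3(BJ)/def2-SVP in the gas phase that comes to 9.0 kcal/mol.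

Now the reaction energies, taken in the same order. The ring closure comes out with a reaction energy of -21.5 kcal/mol in electronic energy between the minima at the two ends of the path at B3LYP-D3(BJ)/def2-SVP in the gas phase. The swap of basis set gives a reaction energy of -22.1 kcal/mol in electronic energy between the minima at the two ends of the path at B3LYP-D3(BJ)/6-31G(d)//B3LYP-D3(BJ)/def2-SVP in the gas phase. The next single point gives a reaction energy of -26.6 kcal/mol in electronic energy between the minima at the two ends of the path at ωB97M-V/def2-TZVP//B3LYP-D3(BJ)/def2-SVP in the gas phase. The remaining one gives a reaction energy of -25.5 kcal/mol in electronic energy between the minima at the two ends of the path at ωB97X-D/6-311+G(d,p)//B3LYP-D3(BJ)/def2-SVP in the gas phase.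

Now each single point goes beside the geometry's own level, barrier by barrier. For the swap of basis set, set against B3LYP-D3(BJ)/def2-SVP, B3LYP-D3(BJ)/6-31G(d)//B3LYP-D3(BJ)/def2-SVP moves the barrier, counted from the minimum at the reactant end of the path, by 0.2 kcal/mol, which counts as about the same, both in electronic energy in the gas phase. For the first of the two remaining levels, set against B3LYP-D3(BJ)/def2-SVP, ωB97M-V/def2-TZVP//B3LYP-D3(BJ)/def2-SVP raises the barrier, counted from the minimum at the reactant end of the path, by 2.3 kcal/mol, both in electronic energy in the gas phase. And for the second, set against B3LYP-D3(BJ)/def2-SVP, ωB97X-D/6-311+G(d,p)//B3LYP-D3(BJ)/def2-SVP raises the barrier, counted from the minimum at the reactant end of the path, by 2.4 kcal/mol, both in electronic energy in the gas phase.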